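Which bonds have to be made and broken when `FC(F)(F)[C:2](/[CH:1]=[CH:3]\[CH:8]=[CH2:4])=[O:6]>>FC(F)(F)[C:2]1=[CH:1][CH:3]=[CH:8][CH2:4][O:6]1` runs from left to right?

As drawn, from left to right, this step is a 6 pi electrocyclic ring closure.

Let us take the answer slowly, starting with the left-hand structure, `[CH2:4]=[CH:8]/[CH:3]=[CH:1]\[C:2](=[O:6])C(F)(F)F`. It is an open-chain ketone. Its carbonyl carbon, C2, carries a double bond to O6, a trifluoromethyl group, and C1. C1 is the start of a chain of four carbons: C1, C3, C8 and C4. C1 and C3 share a double bond, C8 and C4 share a second one, and the C8-C3 bond between them is drawn single. C1, C3 and C8 each bear one hydrogen, and C4 is a methylene end with two hydrogens. The double bond between C1 and C3 is drawn cis: C2 and C8 stand on the same side of it. Now read along the row O6, C2, C1, C3, C8, C4. It holds three double bonds, alternating with two single bonds, and its two ends, O6 and C4, share no bond in the reactant.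

Now the changes. Exactly one bond is made: C4-O6 forms and joins those two ends. No bond breaks outright, no hydrogen changes its atom, and reactant and product are isomers. The other five changes are changes of order along the row. C2-O6 drops to a single bond. C1-C2 rises to a double bond. C3-C1 drops to a single bond. C8-C3 rises to a double bond. C4-C8 drops to a single bond.

The product, `FC(F)(F)[C:2]1=[CH:1][CH:3]=[CH:8][CH2:4][O:6]1`, has a new ring of six members, five carbons and O6. In that ring, C4 is a methylene carrying its two hydrogens between C8 and O6, and C2 still bears the trifluoromethyl group, next to the ring oxygen.

In this class one molecule passes through the saddle point; level, geometries and harmonic frequencies: B3LYP-D3(BJ)/def2-SVP; an ideal gas, 298.15 K, 1 atm; barriers count from the reactant at its lowest located minimum. From electronic to Gibbs free energy a barrier adds three changes: zero-point energy, thermal enthalpy, and entropy times minus the temperature. 20.7 kcal/mol in electronic energy, 22.2 kcal/mol in free energy: a correction of +1.5 kcal/mol. By itself the entropy term is +2.4 kcal/mol: on one molecule's way to the saddle point, translation and nearly all rotation stay as they were. 173 reactions counted for the class: a median correction of +0.8 kcal/mol, four in five between 0.0 kcal/mol and +1.3 kcal/mol; here it lies over that range. Adding 0.8 kcal/mol to the electronic barrier of each of these reactions gave the one in free energy to within 0.8 kcal/mol in at least four cases in five: the margin to keep. For this reaction the sum is 21.5 kcal/mol, the computed barrier 22.2 kcal/mol: a gap of 0.7 kcal/mol, inside the margin; the margin is the longer of that range's two sides from the median, so a reaction beyond the end nearer the median can still lie inside it.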